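Student: In `COc1ccc([C:2]#[N+:4][CH2-:8])cc1.[CH:3]#[CH:1]>>COc1ccc([C:2]2=[N:4][CH2:8][CH:1]=[CH:3]2)cc1`, what happens on the way from left to right?

Tutor: Let us begin with the bonds that have to be made. C2-C3 forms and C8-C1 forms. C2 and C8 are the two ends of the chain C2, N4, C8 in `[CH2-][N+]#Cc1ccc(OC)cc1`, and C3 and C1 are the two carbons of `[CH:3]#[CH:1]`. C3-C1 is drawn triple on the left and double on the right. Every pair of atoms bonded on the left stays bonded on the right, so the drawing shows no link that is lost.

Now read the left-hand structure slowly. N4 bears a formal plus charge and C8 a formal minus charge, with two hydrogens on C8. C2 holds the benzene ring, and that ring carries a methoxy group opposite C2. C3 and C1 each bear one hydrogen. On the right the formal charges are gone. N4 is bonded to C2 by a double bond and to C8 by a single bond, and C1 and C3 are joined by a double bond. Going round from C2, one meets N4, C8, C1, C3 and then C2 again. The product as drawn holds a five-membered ring. The step drawn here, read from left to right, is a 1,3-dipolar cycloaddition of a nitrile ylide to an alkyne.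

To follow the path we need two conventions. The level is B3LYP-D3(BJ)/def2-SVP in the gas phase, the energies are given in electronic energy and a barrier is counted from the complex of the two partners, unless something else is named. The charges are IAO charges and the bond orders are of Wiberg's kind, in the IAO basis. Along the path the bonds change in one stage.

How far apart are C2 and C3, and C8 and C1, once the path has entered the stretch in which the bonds change? Once 1% of the stretch of the path in which the bonds change lies behind, the electronic energy at B3LYP-D3(BJ)/def2-SVP in the gas phase has come to 6.4 kcal/mol above the complex of the two partners; C2-C3 measures 2.72 Å (bond order 0.07), C8-C1 measures 2.89 Å (0.06).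

How high is the barrier? The calculation finds a barrier of 9.7 kcal/mol at B3LYP-D3(BJ)/def2-SVP in the gas phase, in electronic energy, above the complex of the two partners. Beside it stands a barrier of 11.2 kcal/mol at ωB97M-V/def2-TZVP//B3LYP-D3(BJ)/def2-SVP in the gas phase, in electronic energy, above the complex of the two partners.

Where does the transition state lie? The transition state comes at 28% of the stretch of the path in which the bonds change. Judged by how far the bond changes have come at the transition state, 19% on average (under 40% early, over 60% late), the transition state is early; the per cent of the stretch says where it lies on the way, which is another measure.

Now look at C2-C3 and C8-C1 again: once 100% of the stretch of the path in which the bonds change lies behind, the electronic energy at B3LYP-D3(BJ)/def2-SVP in the gas phase has come to 72.1 kcal/mol below the complex of the two partners; C2-C3 measures 1.68 Å (bond order 0.99), C8-C1 measures 1.52 Å (1.01).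

At 100% of that stretch the path is not yet at its end: the energy there lies 17.5 kcal/mol above the minimum at the product end of the path. For the step as drawn the calculation gives a reaction energy of -89.6 kcal/mol at B3LYP-D3(BJ)/def2-SVP in the gas phase, in electronic energy, between the minima at the two ends of the path.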